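For the step drawn here, how high is the barrier at each of three levels of theory on one set of geometries, and how far does each value lie from the one at the geometry's own level?

The step as drawn is `C[N:3]([CH2:4][CH:6]=[CH2:9])[C:5](c1ccc(O)cc1)=[CH2:1]>>C/[N:3]=[C:5](/c1ccc(O)cc1)[CH2:1][CH2:9][CH:6]=[CH2:4]`. N3 carries three groups: a methyl group, the allyl chain that starts at C4, and the vinyl carbon C5. C5 also bears a phenyl ring with a hydroxyl group para to C5, and its double bond runs to the methylene end C1. The allyl chain runs from C4 to C6, and its double bond ends in a second methylene end, C9. Reading across the arrow, C1-C9 forms and joins these two methylene ends, while N3-C4 breaks. C5-N3 rises to a double bond and C1-C5 drops to a single bond; C4-C6 rises to a double bond and C6-C9 drops to a single bond. The methyl group stays on N3, and the phenyl ring stays on C5. The step drawn here, read from left to right, is a Claisen-type [3,3]-sigmatropic rearrangement of an allyl vinyl or allyl aryl ether, sulfide or amine.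

The saddle point and the minima on both sides were optimised at B3LYP-D3(BJ)/def2-SVP. At that saddle point the reacting atoms C1, C5, N3, C4, C6 and C9 form a ring of six atoms, in a chair shape. Every other level here is a single point on those geometries. How high is the barrier at the geometry's own level? What do the two single-point levels give for the same saddle point? What is the energy of the whole step at each level? And how far does each single-point barrier lie from the first?

Energies are given in electronic energy at B3LYP-D3(BJ)/def2-SVP in the gas phase and a barrier is counted from the reactant at its lowest located minimum, unless something else is named. For the climb to the saddle point, the calculation gives a 32.8 kcal/mol barrier at B3LYP-D3(BJ)/def2-SVP in the gas phase, in electronic energy, above the reactant at its lowest located minimum. The first single point on these structures comes to a 35.6 kcal/mol barrier at M06-2X/6-311+G(d,p)//B3LYP-D3(BJ)/def2-SVP in the gas phase, in electronic energy, above the reactant at its lowest located minimum. The second single point arrives at a 38.0 kcal/mol barrier at ωB97X-D/6-311+G(d,p)//B3LYP-D3(BJ)/def2-SVP in the gas phase, in electronic energy, above the reactant at its lowest located minimum.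

Now the whole step, from the enamine-type reactant to the product with its new double bond to nitrogen. The geometry's own level has a reaction energy of -6.7 kcal/mol at B3LYP-D3(BJ)/def2-SVP in the gas phase, in electronic energy, between the reactant and the product, each at its lowest located minimum. The first single point yields a reaction energy of -5.7 kcal/mol at M06-2X/6-311+G(d,p)//B3LYP-D3(BJ)/def2-SVP in the gas phase, in electronic energy, between the reactant and the product, each at its lowest located minimum. The second single point yields a reaction energy of -7.1 kcal/mol at ωB97X-D/6-311+G(d,p)//B3LYP-D3(BJ)/def2-SVP in the gas phase, in electronic energy, between the reactant and the product, each at its lowest located minimum.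

That leaves the distance of each barrier from the geometry's own level, taken in the same sequence. With B3LYP-D3(BJ)/def2-SVP as the reference, M06-2X/6-311+G(d,p)//B3LYP-D3(BJ)/def2-SVP gives a barrier, counted from the reactant at its lowest located minimum, that is 2.8 kcal/mol higher, in electronic energy in the gas phase. For the remaining level, with B3LYP-D3(BJ)/def2-SVP as the reference, ωB97X-D/6-311+G(d,p)//B3LYP-D3(BJ)/def2-SVP gives a barrier, counted from the reactant at its lowest located minimum, that is 5.2 kcal/mol higher, in electronic energy in the gas phase.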